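We have the same two molecules on the board for both paths: the ketene `CC[C:9](=[C:10]=[O:2])[C:5](C)=[O:3]` and the alkyne `C[C:7]#[CH:6]`. Let us read the atoms off. C10 is the ketene carbon, double-bonded to O2 and to C9, and C9 carries the ethyl group. C5 is the acetyl carbon, and O3 is its acyl oxygen. On the alkyne, C7 carries the methyl group and C6 carries the hydrogen.

O3 and C10 each need a new partner, and the alkyne offers two carbons, so there is a fork. What differs is which alkyne carbon goes to which end. One way is drawn as `CC[C:9](=[C:10]=[O:2])[C:5](C)=[O:3].C[C:7]#[CH:6]>>CC[c:9]1[c:10](=[O:2])[c:7](C)[cH:6][o:3][c:5]1C`. Here O3-C6 forms and C10-C7 forms, placing the substituted carbon at the ketene carbon, and we call this the ketene-carbon path. The other way is drawn as `CC[C:9](=[C:10]=[O:2])[C:5](C)=[O:3].C[C:7]#[CH:6]>>CC[c:9]1[c:10](=[O:2])[cH:6][c:7](C)[o:3][c:5]1C`. Here O3-C7 forms and C10-C6 forms, placing the substituted carbon at the acyl oxygen, and we call this the acyl-oxygen path.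

The products are `CC[c:9]1[c:5](C)[o:3][cH:6][c:7](C)[c:10]1=[O:2]` and `CC[c:9]1[c:5](C)[o:3][c:7](C)[cH:6][c:10]1=[O:2]`, each with a six-membered ring holding one oxygen. The two differ only in where the methyl group from the alkyne ends up: bonded to the ring carbon beside the carbonyl carbon, or to the ring carbon beside the ring oxygen. On either path O3-C5 drops to a single bond, C9-C10 drops to a single bond, C6-C7 drops from a triple to a double bond, and C5-C9 gains double-bond character.

So we have three open questions. How far have the new bonds come at each transition state? How high is each barrier? And what sets the two transition states apart?

For the structures ahead, bond orders are Wiberg bond orders in the IAO basis and charges are IAO charges, at B3LYP-D3(BJ)/def2-SVP. Take the ketene-carbon path to its saddle point, where the optimised structure has O3-C6 at 2.18 Å and C10-C7 at 2.09 Å at the transition state of the substituted carbon at ketene carbon path. Now we go to the acyl-oxygen path, whose saddle point has O3-C7 at 2.34 Å and C10-C6 at 1.99 Å at the transition state of the substituted carbon at acyl oxygen path.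

Next come the heights of these two saddle points. The level is ωB97M-V/def2-TZVP//B3LYP-D3(BJ)/def2-SVP in the gas phase and the energies are given in electronic energy, unless something else is named; a barrier is counted from the separated molecules. Putting the two paths side by side, from the substituted carbon at ketene carbon path to the substituted carbon at acyl oxygen path the barrier in electronic energy above the separated molecules at ωB97M-V/def2-TZVP//B3LYP-D3(BJ)/def2-SVP in the gas phase goes down by 4.4 kcal/mol, from 27.0 kcal/mol to 22.6 kcal/mol. The substituted carbon at acyl oxygen path is favoured over the substituted carbon at ketene carbon path, of the paths computed.

What sets the two transition states apart? We begin with the acyl oxygen, where the charge on O3 at the transition state of the substituted carbon at acyl oxygen path, -0.47 e, is more negative than that at the transition state of the substituted carbon at ketene carbon path, -0.44 e. At the ketene carbon, the charge on C10 at the transition state of the substituted carbon at ketene carbon path, 0.42 e, and that at the transition state of the substituted carbon at acyl oxygen path, 0.42 e, are about the same. The two alkyne carbons come next, and the calculation has a charge of -0.07 e on C6 at the transition state of the substituted carbon at ketene carbon path and a charge of -0.07 e on C7. The other saddle point has a charge of 0.14 e on C7 at the transition state of the substituted carbon at acyl oxygen path and a charge of -0.26 e on C6.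

Of the two new bonds on the acyl-oxygen path, which has come further? C10-C6 is further along than O3-C7 at the transition state of the substituted carbon at acyl oxygen path. And where on the way from the molecules to the ring do these saddle points stand? The transition state is early in both paths.

What about the two products themselves? The reaction energy in electronic energy between the separate, relaxed molecules of the two sides at ωB97M-V/def2-TZVP//B3LYP-D3(BJ)/def2-SVP in the gas phase on the substituted carbon at acyl oxygen path, -59.6 kcal/mol, is lower than that on the substituted carbon at ketene carbon path, -57.5 kcal/mol. Last on the board, the barrier in electronic energy above the separated molecules at B3LYP-D3(BJ)/def2-SVP in the gas phase on the substituted carbon at ketene carbon path, 19.9 kcal/mol, is higher than that on the substituted carbon at acyl oxygen path, 16.0 kcal/mol.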